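Question: follow `[CH:5]#[N+:9][CH2-:4].C/[CH:6]=[CH:7]/C1CCCC1>>C[C@@H:6]1[CH2:4][N:9]=[CH:5][C@H:7]1C1CCCC1` from the reactant end of its path to the product end, and state where the transition state lies and how high it stands.

Answer: Two bonds have to be made, C5-C7 and C4-C6, and no bond breaks as drawn. C5-C7 joins C5, the carbon with the triple bond to the positively charged N9, to C7, the alkene carbon that bears the cyclopentyl ring. C4-C6 joins C4, the methylene end with the formal negative charge, to C6, the alkene carbon that bears the methyl group. C7-C6, the double bond of the alkene, drops to a single bond, and the C5-N9 triple bond drops to a double bond. The first partner is a chain of C5, N9 and C4, and both of its ends take part. The drawn product holds a new ring of five atoms, one of them a nitrogen, and it carries no formal charges. Its ring runs C4, N9, C5, C7, C6 and back to C4. The methyl group stays on C6 and the cyclopentyl ring stays on C7, and these two carbons are neighbours in the ring and stereocentres.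

As drawn, from left to right, this step is a 1,3-dipolar cycloaddition of a nitrile ylide to an alkene.

For all the numbers from here on, the level is B3LYP-D3(BJ)/def2-SVP in the gas phase, the energies are given in electronic energy and a barrier is counted from the complex of the two partners, unless something else is named. In the same way, by bond order is meant the Wiberg bond order in the IAO basis.

How far apart are C5 and C7, and C4 and C6, on the climb? Once 26% of the stretch of the path in which the bonds change lies behind, the electronic energy at B3LYP-D3(BJ)/def2-SVP in the gas phase has come to 11.5 kcal/mol above the complex of the two partners; C5-C7 measures 2.51 Å (bond order 0.17), C4-C6 measures 2.53 Å (0.17).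

Where does the transition state lie? The transition state lies at 34% of the stretch of the path in which the bonds change.

Is that position early or late? Early or late is judged here by the bond orders: on average the two forming bonds have come 25% of their way at the transition state (early under 40%, late over 60%), which makes it early; the place on the way, in per cent of the stretch, is a second measure.

How high is the barrier? The calculation gives a barrier of 12.1 kcal/mol in electronic energy above the complex of the two partners at B3LYP-D3(BJ)/def2-SVP in the gas phase. Beside it stands a barrier of 13.6 kcal/mol in electronic energy above the complex of the two partners at ωB97M-V/def2-TZVP//B3LYP-D3(BJ)/def2-SVP in the gas phase.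

The path has a single stage.

On the other side of the saddle point, C5-C7 and C4-C6 are again the bonds to look at. Once 96% of the stretch of the path in which the bonds change lies behind, the electronic energy at B3LYP-D3(BJ)/def2-SVP in the gas phase has come to 46.3 kcal/mol below the complex of the two partners; C5-C7 measures 1.73 Å (bond order 0.91), C4-C6 measures 1.71 Å (0.93).

From the point at 96% of that stretch the energy has 17.4 kcal/mol yet to fall to the minimum at the product end of the path. The step has a -63.7 kcal/mol reaction energy in electronic energy between the minima at the two ends of the path at B3LYP-D3(BJ)/def2-SVP in the gas phase. For steps of this kind the more reliable ωB97M-V/def2-TZVP puts the reaction energy about 8 kcal/mol lower than B3LYP-D3(BJ)/def2-SVP does, which would make it about -72 kcal/mol for this step.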